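What has to happen to the bonds in `C[n:4]1[n:3][n:8][c:1](-c2ccc(C3OCCO3)o2)[n:6]1>>C[N-:4][N+:6]#[C:1]c1ccc(C2OCCO2)o1.[N:3]#[N:8]`, and what sits at the atoms that react?

Two bonds have to break, C1-N8 and N4-N3, and no bond forms between atoms that start apart. As drawn, from left to right, this step is a loss of dinitrogen from a 2-substituted tetrazole to a nitrile imine. The starting molecule, `C[n:4]1[n:3][n:8][c:1](-c2ccc(C3OCCO3)o2)[n:6]1`, has a five-membered ring of four nitrogens and one carbon, running N4, N3, N8, C1, N6 and back to N4. N4 carries a methyl group. C1 carries a furan ring, joined through the furan carbon next to the furan oxygen. The carbon on the other side of that oxygen bears a dioxolane ring, attached through the carbon that lies between the two dioxolane oxygens. N3 and N8 are neighbouring ring nitrogens with no substituent, and they are the pair that leaves. In `N#N` these two atoms share a triple bond. The remaining atoms make up the open chain of `C[N-:4][N+:6]#[C:1]c1ccc(C2OCCO2)o1`: the methyl group on N4, then N6, then C1, then the furan ring. N4 has a formal negative charge in that structure, and N6 has a formal positive charge. C1-N6 is drawn there as a triple bond, and C1 has two neighbours, N6 and the furan carbon.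

The geometries are those optimised in the gas phase, and a solvent model enters by single-point energies on them; barriers are told in electronic energy, at B3LYP-D3(BJ)/def2-SVP; each barrier stands above the reactant at its lowest located minimum. In the gas phase this step's barrier is 43.6 kcal/mol; in a conductor-like polarizable continuum model of acetonitrile it is 47.2 kcal/mol: a change of +3.6 kcal/mol. In the class as counted, 274 steps, this change of medium moves the barrier by +3.0 kcal/mol in the median; +1.0 kcal/mol to +3.6 kcal/mol covers eight of ten steps; this step, itself counted, lies at the upper edge of that span. When a further step of the class is taken up, to get the barrier in the conductor-like model of acetonitrile, add 3.0 kcal/mol to the one in the gas phase; the margin on that is 2.0 kcal/mol, the span's greatest distance from the median; the margin tells how well the one medium's barrier can stand in for the other's, nothing on the continuum model's accuracy; with 2.0 kcal/mol of margin on 3.0 kcal/mol, eight cases of ten share the sign of the shift, while its size runs from +1.0 kcal/mol to +3.6 kcal/mol. This step's barrier by the rule is 43.6 kcal/mol plus 3.0 kcal/mol, which is 46.6 kcal/mol; the barrier computed in the conductor-like model of acetonitrile is 47.2 kcal/mol; the two lie 0.6 kcal/mol apart, inside the margin; without the 3.0 kcal/mol of the rule the gap is 3.6 kcal/mol.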